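Look at the step as drawn: `C[C:7](C)(C)[C:4](=O)[NH:3][CH:1]=O>>C[C:7](C)(C)[CH:1]=O.O=[C:4]=[NH:3]`. What sits at the reacting atoms? C4 is a carbonyl carbon, and it carries the tert-butyl group through C7, the carbon that holds three methyl groups. C1 is a formyl carbon, with its oxygen and its one hydrogen. Between those two carbonyl carbons stands N3, which bears a hydrogen of its own. A carbon-carbon bond forms, a carbon-carbon bond breaks, a carbon-nitrogen bond breaks and a carbon-nitrogen single bond becomes a double bond: this pattern the step shares with the other members of its class, steps that start from one molecule, all from two public data sets, all recomputed alike. Of a structure only the changing bonds, and which of them have an atom in common, decide on membership; 10 non-hydrogen atoms is the largest member's size.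

What is the starting molecule? You have an imide, `C[C:7](C)(C)[C:4](=O)[NH:3][CH:1]=O`: one nitrogen acylated on one side by the pivaloyl group and on the other by the formyl group. Which bonds change? The C7-C4 bond breaks, the N3-C1 bond breaks, the C7-C1 bond forms, and N3-C4 rises to a double bond. One molecule comes apart into two. Where are the reacting atoms at the saddle point? C1, N3, C4 and C7 form a ring of four atoms there. And what is new at the end? C1 now bears the tert-butyl group in place of N3, which gives the aldehyde `CC(C)(C)C=O`. C4 now stands in isocyanic acid, `[NH:3]=[C:4]=O`, doubly bound to N3 and to its oxygen.

On geometries from B3LYP-D3(BJ)/def2-SVP throughout: electronic energies in the gas phase, with barriers from the minimum at the reactant end of the path. The barrier of this step: 92.0 kcal/mol at M06-2X/def2-TZVP; 92.6 kcal/mol at ωB97M-V/def2-TZVP; the move, +0.6 kcal/mol. Eight of ten of the 162 steps of its class computed alike show a move between -1.4 kcal/mol and +1.0 kcal/mol, with a median of -0.3 kcal/mol: this step lies inside that span. In the median the class hardly moves, by -0.3 kcal/mol: what matters is the allowance; the barrier at ωB97M-V/def2-TZVP of a next step computed alike is estimated by its barrier at M06-2X/def2-TZVP with the class's median added, give or take 1.3 kcal/mol: it held in eight of ten or more of these steps. If nothing is added, this step's barrier at M06-2X/def2-TZVP is 0.6 kcal/mol off the one at ωB97M-V/def2-TZVP; adding the median gives 91.7 kcal/mol and leaves 0.9 kcal/mol: within the allowance; for this one step adding the median widens the miss. This step is one of the 162 steps counted.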